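`C1CCC(=[S:8])C1.C1CC1[C:1](=[O:9])[O:2][OH:6]`

Let me read the drawing. One partner is a five-membered carbon ring carrying a thiocarbonyl group. Its sulfur is S8, doubly bonded to a ring carbon, and the two ring neighbours of that carbon are methylene groups. The other partner is a peracid on a three-membered carbon ring. C1 is the carbonyl carbon, attached to that ring. It carries O9 by a double bond and O2 by a single bond. O2 is bonded to O6, and O6 carries H6. Now the step itself: `C1CCC(=[S:8])C1.C1CC1[C:1](=[O:9])[O:2][OH:6]>>C1CCC(=[S:8]=[O:6])C1.C1CC1[C:1]([OH:9])=[O:2]`. As drawn, from left to right, this step is an oxidation of a thiocarbonyl compound at sulfur to a sulfine (a thiocarbonyl oxide) by a peracid.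

I compare the two sides atom by atom. O6 ends up on S8, so S8-O6 forms. O6 parts from O2, so O6-O2 breaks. H6 ends up on O9, so H6-O9 forms and O6-H6 breaks. That makes two bonds that form and two that break. On the acid side, C1-O9 drops to a single bond and O2-C1 rises to a double bond. Both carbon rings come through the step as drawn, untouched. Two things stay open for me: where the top of the path lies, and in what order these bonds change.

I fix my terms now. By bond order is meant the Wiberg bond order in the IAO basis, by charge the IAO charge. Unless something else is named, barriers are counted from the complex of the two partners and given in electronic energy, in the gas phase, at B3LYP-D3(BJ)/def2-SVP.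

I look at S8, O6, O2 and H6. 2% into the stretch of the path in which the bonds change, the electronic energy at B3LYP-D3(BJ)/def2-SVP in the gas phase stands at 7.3 kcal/mol above the complex of the two partners; S8-O6 is 2.54 Å long (bond order 0.10), H6-O9 is 1.79 Å long (0.09), O6-H6 is 0.99 Å long (0.75), O6-O2 is 1.50 Å long (0.88).

Where does the transition state lie? 38% of the stretch of the path in which the bonds change lies before the transition state. How far have the bonds come at that point? Judged by how far the bond changes have come at the transition state, 25% on average (under 40% early, over 60% late), the transition state is early; the per cent of the stretch says where it lies on the way, which is another measure. How high is it? The calculation gives a 12.3 kcal/mol barrier in electronic energy above the complex of the two partners at B3LYP-D3(BJ)/def2-SVP in the gas phase. Beside it I set a 20.6 kcal/mol barrier in electronic energy above the complex of the two partners at ωB97M-V/def2-TZVP//B3LYP-D3(BJ)/def2-SVP in the gas phase.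

Do the bonds change together or one after the other? Along the path O6-O2 changes before H6-O9, and along the path S8-O6 changes before O6-H6. For the hydrogen, along the path H6-O9 and O6-H6 change together. As a whole, the path runs in one stage.

I take S8, O6, O2 and H6 once again. 48% into the stretch of the path in which the bonds change, the electronic energy at B3LYP-D3(BJ)/def2-SVP in the gas phase stands at 11.8 kcal/mol above the complex of the two partners; S8-O6 is 2.07 Å long (bond order 0.56), H6-O9 is 1.67 Å long (0.15), O6-H6 is 1.01 Å long (0.71), O6-O2 is 1.92 Å long (0.40). The path goes on beyond the point at 48% of that stretch: the energy there is still 58.7 kcal/mol above the minimum at the product end of the path. The whole step carries a reaction energy of -46.9 kcal/mol in electronic energy between the minima at the two ends of the path at B3LYP-D3(BJ)/def2-SVP in the gas phase. A basis as small as def2-SVP describes oxidised sulfur poorly. B3LYP-D3(BJ)/def2-SVP puts this step's reaction energy too high: on the same geometries ωB97M-V/def2-TZVP gives -55.8 kcal/mol.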